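Two dienes are drawn, `[CH2:5]=[CH:4]/[CH:7]=[CH:8]/C(F)(F)F` and `[CH2:5]=[CH:4]/[CH:7]=[CH:8]/c1ccco1`, and each meets the same partner, `[CH2:3]=[CH:9]C=O`. One end of the diene, C5, is a bare methylene end. The other end, C8, carries the group that varies: trifluoromethyl in one member, 2-furyl in the other. The change therefore sits directly on an atom that gains a bond: C8-C3 forms there, and C5-C9 forms at the other end of the diene. What can the structures alone promise?

The forecaster reasoned that the barrier would depend mainly on how well the diene donates into acrolein. The forecaster thought that the 2-furyl group would push density onto the diene termini. The forecaster thought that the trifluoromethyl group would drain density from the diene and widen the gap to the acceptor orbital of acrolein. The forecaster concluded that the 2-furyl member would have the lower barrier, and it judged that the gap would be clear.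

The level is ωB97M-V/def2-TZVP//B3LYP-D3(BJ)/def2-SVP in the gas phase and the energies are given in electronic energy, unless something else is named; a barrier is counted from the separated molecules. The blind forecast that the 2-furyl member would have the lower barrier does not hold: the barrier in electronic energy above the separated molecules at ωB97M-V/def2-TZVP//B3LYP-D3(BJ)/def2-SVP in the gas phase for the trifluoromethyl member, 17.0 kcal/mol, is lower than that for the 2-furyl member, 18.1 kcal/mol. On the size of the gap, the blind forecast of 3.0 kcal/mol for the gap by which the 2-furyl member would lie below the other, both barriers taken in electronic energy above the separated molecules at ωB97M-V/def2-TZVP//B3LYP-D3(BJ)/def2-SVP in the gas phase, came out 4.1 kcal/mol too large. What, then, is the gap itself? The barrier in electronic energy above the separated molecules at ωB97M-V/def2-TZVP//B3LYP-D3(BJ)/def2-SVP in the gas phase of the 2-furyl member lies 1.1 kcal/mol above that of the trifluoromethyl member.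

What has to be known next is what each bond is doing at the transition state. One definition comes in here: the charges are IAO charges and the bond orders are of Wiberg's kind, in the IAO basis, at B3LYP-D3(BJ)/def2-SVP. The group stands on C8, and the bond to ask about is C8-C3, set against C5-C9. Does one of the two stand out in the trifluoromethyl member? C8-C3 is further along than C5-C9 at the transition state of the trifluoromethyl member. How evenly do the bonds change in each member? In the calculation, the synchronicity at the transition state of the trifluoromethyl member, 0.73, is smaller than that at the transition state of the 2-furyl member, 0.86. What charge sits on C8 itself? The charge on C8 at the transition state of the 2-furyl member, -0.12 e, is more positive than that at the transition state of the trifluoromethyl member, -0.17 e. And the progress of the forming bonds, with the other reacting carbons? The two members are about the same in the mean share of their change in bond order that the two forming bonds have made, the charge on C5, the charge on C9 and the charge on C3, all at the transition state.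

How far along the path do the two saddle points stand? The transition state is early in both members. Where does each step end? The reaction energy in electronic energy between the separate, relaxed molecules of the two sides at ωB97M-V/def2-TZVP//B3LYP-D3(BJ)/def2-SVP in the gas phase for the 2-furyl member, -41.7 kcal/mol, is higher than that for the trifluoromethyl member, -46.9 kcal/mol.

A last check concerns the level of the geometry, where the two barriers can be read once more. The barrier in electronic energy above the separated molecules at B3LYP-D3(BJ)/def2-SVP in the gas phase for the trifluoromethyl member, 9.6 kcal/mol, is lower than that for the 2-furyl member, 12.6 kcal/mol.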